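Notes for later, one step. On seeing `[C:1]([O:3][C:5]([CH3:7])(C)C)(N(c1nc(c2c(n1)n(cn2)[C@H]1O[C@H](CO)[C@H]([C@H]1O)O)N)CC=C)=[O:2]>>[C@@H]1(CO)[C@@H](O)[C@@H](O)[C@H](O1)n1c2c(nc1)c(nc(N([C:1]([OH:2])=[O:3])CC=C)n2)N.[CH2:7]=[C:5](C)C`, the forecaster thought of one cyclic event, with O2 reaching across to H7 on C7 as O3-C5 broke. The drawing shows a loss of isobutene from a tert-butyl carbamate.

What the drawing gives: in the reactant C1 carries O2 as its carbonyl oxygen, O3 as the link to the tert-butyl carbon C5, and a nitrogen bearing an allyl group and the purine ring of a nucleoside. C7 is one of the three methyl carbons on C5, and H7 is one of its hydrogens. In the products the former H7 sits on O2, giving a carbamic acid, and C5 and C7 belong to isobutene. So O2-H7 forms, O3-C5 breaks and C7-H7 breaks. As drawn, C1-O2 drops to a single bond, while C1-O3 and C5-C7 each rise to a double bond.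

The forecaster expected a polar transition state. It reasoned that the tertiary center C5 would carry positive charge very well. It expected the carbon-oxygen bond to stretch ahead of the other changes, giving something like a tert-butyl cation paired with a carbamate anion. The proton should then go to the carbonyl oxygen, which it judged the most charged site.

The forecaster thought the nitrogen lone pair would make O2 more basic and lower the barrier. It argued that the purine ring would compete for that lone pair and would stabilize the carbamate as a leaving group; it concluded that the two effects would roughly offset. The forecaster expected the barrier to stay high in the gas phase, with nothing there to stabilize the charge separation.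

The forecaster expected H7 to sit near the midpoint between C7 and O2. It reasoned that a strongly basic oxygen and a strongly acidic methyl hydrogen would make the transfer fairly advanced. It expected the two distances to be similar, with O2-H7 slightly longer, since carbocation character should leave the proton somewhat attached to carbon.

OrbMol v2 (a neural network potential) provided both energies and geometries. The potential was built to copy ωB97M-V in def2-TZVPD. A small network taught on similar steps at the potential's target DFT level corrected each electronic energy. Gas-phase electronic energy is meant, measured from the path's first minimum. This step carries an activation barrier of 42.5 kcal/mol. The blind forecast of 38.0 kcal/mol for the barrier came out 4.5 kcal/mol too low. For the overall energy change, the computation gives a reaction energy that comes to 10.3 kcal/mol, between the two end minima, with the products together as one complex. The barrier belongs to a single initial conformer.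

Now the geometry, with O3-C5 to open: the reactant has O3-C5 at 1.46 Å at the path's reactant end, and the saddle point has O3-C5 at 2.15 Å in the transition structure. GFN2-xTB supplied the Wiberg bond orders. On the carbamate side, the saddle point has C1-O2 with a bond order of 1.35 at the transition state and C1-O3 with a bond order of 1.43. On the isobutene side come O3-C5 with a bond order of 0.23 and C5-C7 with a bond order of 1.36. The two bonds to the moving hydrogen carry C7-H7 with a bond order of 0.53 and O2-H7 with a bond order of 0.29.

H7 comes next. On carbon, the reactant has a C7-H7 length of 1.09 Å at the start of the path, and the saddle point has a C7-H7 length of 1.26 Å in the transition structure. The forecast of 1.30 Å for C7-H7 lay 0.04 Å too long. On oxygen, the product has an O2-H7 separation of 0.98 Å at the product end, and the saddle point has O2-H7 measuring 1.38 Å in the transition state. The forecast of 1.32 Å for O2-H7 turned out 0.06 Å too short. Electronic energies contain no zero-point energy, while a hydrogen moves in this step.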